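`Br[C:2]#[N+:1][O-:7].FC(F)(F)[CH:3]=[O:6]>>FC(F)(F)[C@H:3]1[O:7][N:1]=[C:2](Br)[O:6]1`

`[CH:2]#[N+:1][O-:7].FC(F)(F)[CH:3]=[O:6]>>FC(F)(F)[C@@H:3]1[O:7][N:1]=[CH:2][O:6]1`

One class holds both reactions shown: taken from left to right as drawn, either one is a 1,3-dipolar cycloaddition of a nitrile oxide to a carbonyl group.

One swap separates the two reactions: the bromo member has a bromine atom on C2 where the hydrogen member has a hydrogen atom. The products are drawn with opposite hands at C3, but the hand is arbitrary: each reaction gives both enantiomers. Everything else in these notes goes for both members. Left-hand side: two separate molecules. One is the nitrile oxide, a chain C2, N1, O7 with a triple bond C2-N1, a formal plus charge on N1 and a formal minus charge on O7. The other is the aldehyde, with a trifluoromethyl group on its carbonyl carbon C3 and O6 as the carbonyl oxygen. Right-hand side: one molecule, a ring of five atoms in the order C2, O6, C3, O7, N1, with no formal charges. New on the right are two bonds: C2-O6 forms and O7-C3 forms. C2-N1 drops to a double bond, and O6-C3 drops to a single bond. Gone are the two formal charges; no pair of atoms bonded on the left stands unbonded on the right. The changed group sits directly on C2, an atom whose bonds change, on both sides of each reaction: on the left at the end of the nitrile oxide chain, on the right on the ring carbon between N1 and O6.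

For both members the reaction energy is taken between the separate, relaxed molecules of the two sides, right-hand side less left-hand side; in the solvent model no structure is relaxed again: reactants and products stand as optimised in the gas phase; reaction energies are ranked with their signs, the more negative being the lower, and not ranked at 1.0 kcal/mol or less apart; the four reaction energies are electronic energies, computed at B3LYP-D3(BJ)/def2-SVP.

The bromo member has a reaction energy of -40.1 kcal/mol in the gas phase, the hydrogen member one of -36.8 kcal/mol; the bromo member's reaction energy is the lower of the two, by 3.3 kcal/mol.

For the reaction energy in a conductor-like polarizable continuum model of acetonitrile the calculation returns -38.2 kcal/mol for the bromo member and -35.1 kcal/mol for the hydrogen member; the two differ by 3.1 kcal/mol, with the bromo member the lower.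

The difference, the hydrogen member's reaction energy less the bromo member's, is what a formal exchange would cost or give: the hydrogen member's reaction forwards together with the bromo member's backwards.

On going from the gas phase to the conductor-like model of acetonitrile the reaction energy of the bromo member shifts by +1.9 kcal/mol, the one of the hydrogen member by +1.7 kcal/mol; with its sign, the difference is +3.3 kcal/mol before and +3.1 kcal/mol after the change, 0.2 kcal/mol apart.

From 42 reactions of this class 42 pairs were formed and counted: a reaction energy shifts by 2.7 kcal/mol in the median, a difference by 0.4 kcal/mol (sizes only); eight in ten differences change by 0.7 kcal/mol at most; ranking is possible in the gas phase for 40 pairs: in the conductor-like model of acetonitrile the ranking comes out the same in 37, opposite in none, too close to call in 3; this pair was itself counted.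

In the case of one more pair from this class, take the difference as it stands in the gas phase and use that value in the conductor-like model of acetonitrile: eight pairs out of ten stay within 0.7 kcal/mol; the lower member stays the lower in 37 of 40 pairs that can be ranked; the 0.4 kcal/mol of a difference compares with 2.7 kcal/mol for a reaction energy on its own: at least double; whether the continuum model is right in itself, these counts do not say.

Held against that rule, this pair's difference changes by 0.2 kcal/mol, within the rule's 0.7 kcal/mol; the bromo member stays the lower member, in the gas phase and in the conductor-like model of acetonitrile.

How often such an estimate holds was counted on some computed cases of the class; for further cases it may hold less often.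

With the geometries unchanged, a better level, ωB97M-V/def2-TZVP, gives gas-phase reaction energies of -48.3 kcal/mol for the bromo member and -43.4 kcal/mol for the hydrogen member.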